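The case taken up in this discussion is a pair: `C/[CH:12]=[C:14](\C)[C:3](=O)[CH:6](C)O>>C[CH:12]([C:14](C)=[C:3]=O)[CH:6](C)O` is the first reaction, and `C#C[c:5]1[o:7][cH:2][cH:1][cH:8]1>>C#C[C:5](=[O:7])[CH2:8][C:1]#[CH:2]` is the second reaction. Both are read below from the drawings, bond by bond.

The first reaction begins with one molecule of seven carbons and two oxygens, and no ring is drawn in it. At its centre stands C3, a ketone carbon. On one flank C3 is joined to C14, which carries a methyl group and belongs to a carbon-carbon double bond; the other end of that double bond is C12, which carries a methyl group and one hydrogen. On the other flank C3 is joined to C6, which carries a methyl group, a hydroxyl group and one hydrogen. The reactant is an enone, then, with a secondary alcohol on the carbon next to the ketone. Four bonds change, all among four carbons. C6-C3 breaks, and C6-C12 forms. The unit built on C6, with its methyl group, its hydroxyl group and its hydrogen, moves from C3 across C14 to C12. Along C3, C14 and C12 the bonding shifts too: C3-C14 rises to a double bond and C14-C12 drops to a single bond. The reacting atoms form a ring of four atoms at the transition state, namely C3, C6, C12 and C14. What stands at the end is a ketene, which was absent at the start: C3 keeps its oxygen and has double bonds to that oxygen and to C14. C14 keeps its methyl group. C12 now holds four single bonds, to its methyl group, its hydrogen, C14 and C6. The hydroxyl group stays on C6, and every hydrogen stays on the atom that carries it in the reactant. The ketone and the alkene of the reactant are both absent from the product. The calculation follows this one molecule from the enone to the ketene.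

Each barrier is counted from the minimum at the reactant end of the path; all stand at ωB97M-V/def2-TZVP on geometries from B3LYP-D3(BJ)/def2-SVP in the gas phase. A frequency calculation at B3LYP-D3(BJ)/def2-SVP gives the zero-point and thermal terms; the temperature is 298.15 K.

The first reaction's barrier in kcal/mol: electronic energy 89.7; with zero-point energy 87.0; enthalpy 87.1; free energy (harmonic, 1 atm) 87.1; free energy (low modes after Grimme, 1 M) 86.9.

The second reaction begins with a furan: a ring of five atoms, made up of O7 and the four carbons C5, C8, C1 and C2. O7 is bonded to C5 and to C2. C5 carries an ethynyl group, a carbon-carbon triple bond with one hydrogen at its tip. The other three ring carbons carry one hydrogen each, and the one on C1 is named H1. Six bonds change in this molecule. C2-O7 breaks, and the ring opens. C1-H1 breaks and C8-H1 forms, and H1 thereby shifts from C1 to its neighbour C8. C1-C2 rises to a triple bond, C5-C8 drops to a single bond and C5-O7 rises to a double bond. The reacting atoms, C1, C2, C5, C8, O7 and H1, form a ring of six atoms at the transition state. The furan ring is gone at the end, and the product is an open chain of six carbons. C5 is now a ketone carbon with O7 as its carbonyl oxygen, and it still carries its ethynyl group. C8 is a methylene carbon with two hydrogens, and it links C5 to C1. C1 and C2 make up a new terminal alkyne: C2 keeps its hydrogen and C1 now carries none. The chain therefore has an alkyne at each end and a ketone within it, and the ketone, the methylene group and the second triple bond were all absent at the start. Its computed path runs from the furan to this open-chain ketone.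

The second reaction's barrier in kcal/mol: electronic energy 90.0; with zero-point energy 86.2; enthalpy 86.2; free energy (harmonic, 1 atm) 86.1; free energy (low modes after Grimme, 1 M) 86.1.

With the ketene and the open-chain ketone both on the page, in the second reaction a hydrogen is among the atoms whose bonds form or break, in the first reaction none is; both start from one molecule and end as one; the two are paired because their electronic barriers lie within 5.0 kcal/mol, their heavy atoms within three, they share no molecule and are not of one class. The drawings differ in much else. The first reaction has no ring in its reactant, while the second reaction opens a ring of five atoms. The first reaction moves a whole carbon with its substituents; the second reaction moves one hydrogen and cuts its ring at the oxygen. The first reaction ends with a ketene, a group absent from the second reaction's product, and the second reaction ends with a ketone, a group that the first reaction has at its start. Both products hold a carbon-oxygen double bond: in the first reaction that bond is present from the start, and in the second reaction it grows out of a ring bond between carbon and oxygen. The reacting atoms count four in the first reaction and six in the second, one of the six being a hydrogen.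

Moving the standard state from 1 atm to 1 M leaves both free-energy barriers as they are: in each reaction one species goes in and one saddle point comes out. What is left of the last step once the standard state is set aside, about -0.1 in the first reaction and about 0.0 kcal/mol in the second, is the low modes' treatment after Grimme.

In electronic energy and in free energy (low modes after Grimme, 1 M) alike the two barriers lie within 1.0 kcal/mol of each other. Zero-point energy gives +1.1, the step to enthalpy +0.1, the step to free energy +0.1 and the last step -0.2 kcal/mol to the first reaction's barrier less the second's: in sum +1.1 kcal/mol, from -0.3 kcal/mol in electronic energy to +0.8 kcal/mol in free energy (low modes after Grimme, 1 M); a plus raises the first reaction's barrier against the second's. No other step moves the gap as far as zero-point energy does; that step leads in 74 of every 100 pairs of this kind (a hydrogen at the changing bonds in one reaction alone; both from one molecule to one) drawn as this one is, computed alike, in which one step leads at all. Zero-point energy shifts the second reaction's barrier by -3.8 and the first reaction's by -2.7 kcal/mol; 1.1 kcal/mol lies between the two steps, and the lower one is the second reaction's.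

C1-H1 sits on the furan ring of the second reaction's reactant, at the carbon between C2 and C8. The first reaction has twelve modes above 2,500 cm-1 in the reactant and twelve at the saddle point; the second has four and three; in both the first count equals the number of bonds to hydrogen atoms; C1-H1, the one bond to hydrogen that breaks in the second reaction, stands beside one such mode that is missing at its saddle point; the first reaction has no bond to hydrogen that breaks and keeps every such mode. The first reaction carries its hydrogens on three methyl groups, two carbons of the chain and the hydroxyl oxygen, while the second reaction carries three on the ring and one at the tip of the ethynyl group. Of the stretches of the bonds to hydrogen and of everything else, the calculation says that the modes above 2,500 cm-1 move the first reaction's barrier by -0.2 and the second's by -4.8 kcal/mol: the second reaction's part is the lower by 4.6 kcal/mol; all other modes together move the first's by -2.5 and the second's by +1.0 kcal/mol. Returning to the two reactions as drawn, with a carbon shifting in the one and a hydrogen shifting in the other, in this pair, as in 79 of 100 of its kind, the lower zero-point step is that of the reaction with a hydrogen among the atoms whose bonds form or break; here every pair of the kind is counted, whichever step leads, and only the two zero-point steps are compared. Stretches of bonds to hydrogen make up the modes above 2,500 cm-1; the second reaction's saddle point has one such stretch fewer than the reactant, that of the bond to hydrogen that breaks, and that stretch's zero-point energy comes off the barrier; all other modes together take back 3.5 kcal/mol of the 4.6 kcal/mol that the modes above 2,500 cm-1 put between the two zero-point steps.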